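Look first at what the forecaster had on its desk before we open the calculation. In front of it lay the structures, the bonds that change, the level and the medium. Hidden from it was every number of the calculation.

Here is the reaction with its labels: `Clc1ccc(/[CH:2]=[S+:4]/[O-:1])cc1.C[C:3]#[C:5]C(F)(F)F>>C[C:3]1=[C:5](C(F)(F)F)[O:1][S:4][C@@H:2]1c1ccc(Cl)cc1`

The step drawn here, read from left to right, is a 1,3-dipolar cycloaddition of a sulfine (a thiocarbonyl oxide) to an alkyne.

Partner A is `[O-:1]/[S+:4]=[CH:2]/c1ccc(Cl)cc1`, which bears O1, C2 and S4, and partner B is `C[C:3]#[C:5]C(F)(F)F`, which bears C3 and C5.

Read the labels with me. In partner A, S4 carries O1 and is doubly bonded to C2, and C2 bears the chlorophenyl ring. In partner B, a triple bond joins C3, which carries a methyl group, to C5, which carries the trifluoromethyl group. What has to happen, going by the drawing? C2-C3 forms and O1-C5 forms, and a ring of five atoms closes through O1, S4, C2, C3 and C5. In the product, a double bond joins C3 and C5 inside that ring, and C2-S4 has dropped to a single bond.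

Now put yourself in the forecaster's place. What would it make of these two partners? The forecaster reasoned that C2 would be the more nucleophilic end of the sulfine and O1 the weakly nucleophilic one. It reasoned that the trifluoromethyl group on C5 would make C3 the preferred site for attack by C2. C2-C3 was therefore expected to be the shorter of the two new bonds at the transition state.

How high should the barrier be? The forecaster argued that alkynes would be poorer partners than alkenes, since the linear triple bond would have to bend. It concluded that the barrier should stand clearly above that of an activated alkene.

And how would the transition state look? The forecaster judged that both forming bonds would still be beyond normal bonding distance, and it pictured the transition state near the middle of the path.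

Now open the calculation, beginning with the partners apart. What do their frontier orbitals offer? The gap from the HOMO of partner A to the LUMO of partner B at B3LYP-D3(BJ)/def2-SVP, 6.4 eV, is larger than the gap from the HOMO of partner B to the LUMO of partner A at B3LYP-D3(BJ)/def2-SVP, 5.4 eV.

Next, go to the saddle point and measure the new carbon-carbon bond. The optimised structure has C2-C3 at 2.31 Å at the transition state. The forecast of 2.20 Å for C2-C3 was 0.11 Å too short, which counts as a hit.

On the oxygen side, the saddle point shows O1-C5 at 2.05 Å. The forecast of 2.45 Å for O1-C5 was 0.40 Å too long. The forecast that C2-C3 would be the shorter of the two new bonds does not hold.

For scale, go on to the closed ring, which has C2-C3 at 1.53 Å at the product end of the path and O1-C5 at 1.36 Å.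

Distances are one measure, and bond orders are another. The bond orders are of Wiberg's kind, in the IAO basis and the charges are IAO charges, at B3LYP-D3(BJ)/def2-SVP. How far have the new bonds come? The transition state has C2-C3 with a bond order of 0.29 at the transition state and O1-C5 with a bond order of 0.32. What of the bonds the partners brought with them? The same structure has C2-S4 with a bond order of 1.30, C3-C5 with a bond order of 2.40 and O1-S4 with a bond order of 1.15.

Now turn the new bonds into progress along the way. C2-C3 has covered 30% of the way to its product bond order, and O1-C5 has covered 30% of the way to its product bond order. On average the two forming bonds stand at 30% of their change in bond order. The step carries a synchronicity of 0.99 at the transition state. At the transition state, O1-C5 and C2-C3 are about equally far along. Along the path the bonds change in one stage.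

Where on the path, then, does the transition state stand? The blind forecast that the transition state would be central does not hold: the transition state is early.

That leaves the energies. Energies are given in electronic energy at ωB97X-D/def2-TZVP//B3LYP-D3(BJ)/def2-SVP in the gas phase, unless something else is named, and a barrier is counted from the complex of the two partners. The step as a whole comes out with a -42.8 kcal/mol reaction energy in electronic energy between the minima at the two ends of the path at ωB97X-D/def2-TZVP//B3LYP-D3(BJ)/def2-SVP in the gas phase.

And how high is the climb to the transition state? The calculation gives a barrier in electronic energy above the complex of the two partners at ωB97X-D/def2-TZVP//B3LYP-D3(BJ)/def2-SVP in the gas phase that comes to 27.3 kcal/mol. The blind forecast of 22.0 kcal/mol for the barrier in electronic energy above the complex of the two partners at ωB97X-D/def2-TZVP//B3LYP-D3(BJ)/def2-SVP in the gas phase was 5.3 kcal/mol too low.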